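What is the ring of atoms in which the bonds change in `C[O:6][C@H:3](N)[C@H:5]1N[CH2:7]1>>C[O:6][C@H:5]1N[CH2:7][C@H:3]1N`, and what sits at each of its atoms? A carbon-carbon bond forms, a carbon-oxygen bond forms, a carbon-carbon bond breaks and a carbon-oxygen bond breaks: this step and the other members of its class, steps that start from one molecule, taken from two public data sets and computed anew, share this pattern of bonds. The sorting looks at the changing bonds and at which of them share an atom, at nothing beyond in the molecule; the members hold up to 10 non-hydrogen atoms. The reactant holds a three-membered ring of C5, C7 and one nitrogen atom, and that nitrogen carries one hydrogen. C5 bears one hydrogen and the side chain carbon C3. C7 is the methylene end of the ring. C3 bears one hydrogen, an amino group and the oxygen O6, and O6 carries a methyl group, which makes a methoxy group on C3. C3 and C7 share no bond in the reactant, and neither do C5 and O6. At the saddle point the reacting atoms C3, O6, C5 and C7 form a ring of four atoms. Along its edges C5-C7 breaks and C3-C7 forms, and C3-O6 breaks and C5-O6 forms. The product holds a new four-membered ring of C3, C5, C7 and the nitrogen, closed by the new bond C3-C7. C5 now bears the methoxy group through the new bond C5-O6, beside the ring nitrogen, and C3 now bears C7 beside its amino group. One level throughout, B3LYP-D3(BJ)/def2-SVP, gas phase, geometries and harmonic frequencies included; in this class one molecule passes through the saddle point; each barrier is taken from the minimum at the reactant end of the path. A barrier with zero-point energy is the electronic barrier plus the change in the energy that vibrations retain at absolute zero. This step has an electronic barrier of 79.5 kcal/mol; with zero-point energy it stands at 74.9 kcal/mol: a correction of -4.6 kcal/mol. -4.3 kcal/mol is the median correction over 92 of the class's steps, and -5.2 kcal/mol to -3.1 kcal/mol holds four in five of them; the step told here lies inside that range. On a further step of the class take 4.3 kcal/mol off the electronic barrier and keep a margin of 1.2 kcal/mol: that held in at least four of five counted steps. Here: 79.5 kcal/mol less 4.3 kcal/mol leaves 75.2 kcal/mol, against 74.9 kcal/mol computed: 0.3 kcal/mol apart, inside the margin.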